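In `Br[C:7]#[N+:2][O-:6]` a bromine sits on C7, and C7, N2 and O6 stand in a row, with a formal positive charge on N2 and a negative one on O6. In `CO/[CH:3]=[CH:1]/[N+](=O)[O-]` the methoxy group sits on C3 and the nitro group on C1, at opposite ends of the double bond.

What must happen to reach `CO[C@H:3]1[C:7](Br)=[N:2][O:6][C@@H:1]1[N+](=O)[O-]`? C7-C3 forms and O6-C1 forms. C7-N2 drops to a double bond, and C3-C1 drops to a single bond. The reacting atoms make a ring of five atoms at the transition state.

How high would one put the climb from the structures alone? The forecaster reasoned that the nitro group polarises the alkene and, mistakenly, that this pairing of ends suits that polarity, which would in fact pair the nucleophilic O6 with the electrophilic C3. It thought that the bromine makes the three-atom partner a ready one. The methoxy group was mistakenly thought to work against the polarisation, which it in fact reinforces, and was expected to add to the barrier.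

And the energy set free? The forecaster argued that two pi bonds are traded for two sigma bonds, so a large release should result. It expected the push and pull within the starting alkene to trim that release.

A convention comes before any energy: what follows is electronic energy at ωB97M-V/def2-TZVP on geometries from B3LYP-D3(BJ)/def2-SVP in the gas phase wherever nothing else is named, with each barrier counted from the separated molecules. For the saddle point the calculation gives a barrier in electronic energy above the separated molecules at ωB97M-V/def2-TZVP//B3LYP-D3(BJ)/def2-SVP in the gas phase that comes to 15.1 kcal/mol. The blind forecast of 10.0 kcal/mol for the barrier in electronic energy above the separated molecules at ωB97M-V/def2-TZVP//B3LYP-D3(BJ)/def2-SVP in the gas phase was 5.1 kcal/mol too low.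

Across the whole step the same calculation has a -48.7 kcal/mol reaction energy in electronic energy between the separate, relaxed molecules of the two sides at ωB97M-V/def2-TZVP//B3LYP-D3(BJ)/def2-SVP in the gas phase. On this quantity, the blind forecast of -44.0 kcal/mol for the reaction energy in electronic energy between the separate, relaxed molecules of the two sides at ωB97M-V/def2-TZVP//B3LYP-D3(BJ)/def2-SVP in the gas phase was 4.7 kcal/mol too high.

From where else can the count start? The two partners form a complex, and from it the saddle point stands at a barrier in electronic energy above the complex of the two partners at ωB97M-V/def2-TZVP//B3LYP-D3(BJ)/def2-SVP in the gas phase that comes to 21.8 kcal/mol.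

What do other levels make of the same geometries? Side by side, with the saddle point and the minima on both sides kept as optimised at B3LYP-D3(BJ)/def2-SVP, the barrier in electronic energy above the separated molecules in the gas phase comes to 10.1 kcal/mol at B3LYP-D3(BJ)/def2-SVP, 12.5 kcal/mol at B3LYP-D3(BJ)/def2-TZVP, 18.6 kcal/mol at M06-2X/def2-TZVP and 15.1 kcal/mol at ωB97M-V/def2-TZVP. Against the geometry's own level, going from B3LYP-D3(BJ)/def2-SVP to B3LYP-D3(BJ)/def2-TZVP//B3LYP-D3(BJ)/def2-SVP, in electronic energy in the gas phase, raises the barrier, counted from the separated molecules, by 2.4 kcal/mol. Likewise, going from B3LYP-D3(BJ)/def2-SVP to M06-2X/def2-TZVP//B3LYP-D3(BJ)/def2-SVP, in electronic energy in the gas phase, raises the barrier, counted from the separated molecules, by 8.4 kcal/mol.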